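What barrier does this step have in two kinds of calculation, and what can I allow for on a next step of its class?

Let us start with the reaction as drawn and look at what sits on each reacting atom: `Clc1ccc([CH:4]=[N+:6]=[N-:3])cc1.C1[CH:8]=[CH:1]1>>Clc1ccc([C@H:4]2[N:6]=[N:3][C@@H:1]3C[C@H:8]23)cc1`. As drawn, from left to right, this step is a 1,3-dipolar cycloaddition of a diazo compound to an alkene.

Take the diazo compound. C4 is the carbon of the diazo group. It carries one hydrogen and a benzene ring, and that ring bears a chlorine on the carbon opposite the one joined to C4. C4 has a double bond to N6, N6 has a double bond to N3, and N3 is the end of the chain. The formal charges stand on these two nitrogens: plus on N6, minus on N3.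

Now the alkene. It is cyclopropene, a ring of three carbons: C1, C8 and one methylene carbon. C1 and C8 share the double bond, each carries one hydrogen, and each is joined to the methylene carbon.

Two bonds form, and each joins one molecule to the other: C4-C8 forms, and N3-C1 forms. C4-N6 drops to a single bond. C8-C1 drops to a single bond as well. N3-N6 is drawn as a double bond on each side of the arrow.

The product holds a new ring that runs from C4 through N6, N3, C1 and C8 back to C4, and this ring shares the C1-C8 bond with the three-membered ring of the alkene. C4 now bears its hydrogen, the chlorophenyl ring, N6 and C8. N3 and N6 carry no formal charge. C4, C1 and C8 are drawn as stereocentres.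

The geometries come from B3LYP-D3(BJ)/def2-SVP; the barriers, electronic energies in the gas phase, count from the separated molecules. From B3LYP/def2-SVP to B3LYP-D3(BJ)/def2-SVP this step's barrier goes from 13.0 kcal/mol to 6.3 kcal/mol: by -6.7 kcal/mol. For that change the class's median is -8.4 kcal/mol over 633 steps computed alike; eight of ten lie between -10.2 kcal/mol and -6.8 kcal/mol; this step lies over the upper end of that span. What to allow for on a next step of this class computed alike: 1.8 kcal/mol around the barrier at B3LYP/def2-SVP with the class's median added, as in eight of ten or more of these steps. Tried on this step: 4.6 kcal/mol expected, 6.3 kcal/mol found at B3LYP-D3(BJ)/def2-SVP: off by 1.7 kcal/mol, inside the allowance.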